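Bonds made and broken in `COC(=O)[C:9]1=[C:4](CC#N)[CH2:7][C:8](=[O:6])[CH2:1]1>>COC(=O)[C:9]([C:4](CC#N)=[CH2:7])=[CH2:1].[C-:8]#[O+:6]`: C7-C8 and C1-C8 break, and no new bond joins atoms that were apart. As drawn, from left to right, this step is a cheletropic loss of carbon monoxide from a cyclic ketone to a diene.

Note to self, reactant first: `COC(=O)[C:9]1=[C:4](CC#N)[CH2:7][C:8](=[O:6])[CH2:1]1` is a five-membered cyclic ketone with one carbon-carbon double bond in its ring. C8 is the ketone carbon, double-bonded to O6 and flanked by the methylene carbons C7 and C1. C7 is bonded to C4, C1 is bonded to C9, and C4-C9 is the ring double bond. C9 carries the methyl ester group, and C4 carries the cyanomethyl group.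

Two molecules stand on the product side. The diene `[CH2:7]=[C:4](CC#N)[C:9](=[CH2:1])C(=O)OC` is open-chain, with C1 and C7 as its methylene ends and with the ester and cyanomethyl groups on its inner carbons, C9 and C4. In this diene, C7-C4 rises to a double bond, C9-C1 rises to a double bond, and C4-C9 drops to a single bond. The other product, `[C-:8]#[O+:6]`, is carbon monoxide, made up of C8 and O6, with a formal negative charge on C8 and a formal positive charge on O6. C8-O6, a double bond in the ketone, is a triple bond here.

Reaction energies are differences between the separate, relaxed molecules of the two sides; both levels are run on one set of geometries, from B3LYP-D3(BJ)/def2-SVP; electronic energies in the gas phase are used throughout. For this step the calculation gives a reaction energy of 34.3 kcal/mol at B3LYP-D3(BJ)/def2-SVP and of 27.8 kcal/mol at ωB97M-V/def2-TZVP; that is a shift of -6.5 kcal/mol. For this class (454 counted steps), the median shift is -4.6 kcal/mol and eight of ten fall between -6.5 kcal/mol and -3.4 kcal/mol; this step, one of those counted, lies at the lower end of that span. On a further step of the class, take 4.6 kcal/mol off its reaction energy at B3LYP-D3(BJ)/def2-SVP to estimate the one at ωB97M-V/def2-TZVP, usually to within 1.9 kcal/mol, as far as that span reaches from the median; the margin is on the shift between the two levels alone, not on how accurate either level is. For this step the rule yields 34.3 kcal/mol less 4.6 kcal/mol, that is 29.7 kcal/mol; at ωB97M-V/def2-TZVP the calculation gives 27.8 kcal/mol, 1.9 kcal/mol away, inside the margin.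

How often such an estimate holds was counted on some computed cases of the class; for further cases it may hold less often.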